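`C1CO[B:6]([CH2:2][CH:8]=[CH2:9])O1.FC(F)(F)[CH:4]=[O:5]`

Start with the bonds to be made and broken, C9-C4, B6-O5 and C2-B6, and read them off the reaction as drawn: `C1CO[B:6]([CH2:2][CH:8]=[CH2:9])O1.FC(F)(F)[CH:4]=[O:5]>>FC(F)(F)[C@H:4]([CH2:9][CH:8]=[CH2:2])[O:5][B:6]1OCCO1`.

The step drawn here, read from left to right, is an allylboration of an aldehyde.

Which of them are new on the product side? C9-C4 forms, joining the end carbon of the allyl chain to the aldehyde carbon, and B6-O5 forms, joining boron to the aldehyde oxygen. And which is gone? C2-B6 breaks.

What are the molecules? On the left you have a boron compound: B6 sits in a five-membered ring with two oxygens and two methylene carbons, and its third bond goes to the allyl chain C2, C8, C9, with the double bond between C8 and C9. Its partner is trifluoroacetaldehyde, where C4 bears a hydrogen and a trifluoromethyl group and is double-bonded to O5.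

On the right you have one molecule. C8-C2 rises to a double bond, C9-C8 drops to a single bond, and O5-C4 drops to a single bond. B6 now bears three oxygens, O5 and the two of the ring. C4 bears four different groups, the hydrogen, the trifluoromethyl group, O5 and C9, and the drawing gives it a defined configuration. C9 is a methylene linking C4 to C8, and C2 is the terminal methylene of the new double bond.

All energies are electronic energies in the gas phase; one set of geometries, optimised at B3LYP-D3(BJ)/def2-SVP, serves both levels; reaction energies are differences between the separate, relaxed molecules of the two sides. The reaction energy of this step is -54.5 kcal/mol at M06-2X/def2-TZVP, -51.1 kcal/mol at ωB97M-V/def2-TZVP, a shift of +3.4 kcal/mol. Within the class, over 98 counted steps, the median shift is +2.6 kcal/mol, with eight of ten between +2.1 kcal/mol and +3.1 kcal/mol; this step is among those counted and lies over that span. On a further step of the class, add 2.6 kcal/mol to the value at M06-2X/def2-TZVP, and the result estimates that step's reaction energy at ωB97M-V/def2-TZVP, with a margin of 0.5 kcal/mol, that span's farthest reach from its median; such a margin covers the move from one level to the other and says nothing of the error left at the second. Applied to this step, the rule turns -54.5 kcal/mol into -51.9 kcal/mol (plus 2.6 kcal/mol); at ωB97M-V/def2-TZVP the calculation gives -51.1 kcal/mol, a gap of 0.8 kcal/mol, outside the margin.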